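I start with the drawing, `F[c:8]1[c:6]([O:3][CH2:1][CH:2]=[CH2:11])[cH:7][cH:10][cH:12][cH:5]1`. A benzene ring carries an allyloxy group on C6 and a fluorine on the neighbouring C8. O3 links C6 to the methylene C1, and the allyl chain runs on through C2 to the terminal C11. On the other side of C6 sits C7, which bears hydrogen.

The product is `F[C@:8]1([CH2:11][CH:2]=[CH2:1])[C:6](=[O:3])[CH:7]=[CH:10][CH:12]=[CH:5]1`. I compare atom by atom. C8-C11 is a new bond. O3-C1 breaks. C6-O3 rises to a double bond, so the ether oxygen ends as a ketone. C1-C2 rises to a double bond, and C2-C11 drops to a single bond. The allyl group has turned end for end. C8 now holds fluorine and allyl at once, with four single bonds, and the ring is a cyclohexadienone. The saddle point found for this has a boat shape.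

How high is the climb? Which number do I mean when I say that? I fix a convention: what follows is electronic energy at ωB97M-V/def2-TZVP on geometries from B3LYP-D3(BJ)/def2-SVP in the gas phase wherever nothing else is named, with each barrier counted from the reactant at its lowest located minimum. For this saddle point I get a barrier of 43.6 kcal/mol in electronic energy above the reactant at its lowest located minimum at ωB97M-V/def2-TZVP//B3LYP-D3(BJ)/def2-SVP in the gas phase.

Now the kind of energy, one step at a time. Adding zero-point energy leads to a barrier of 41.7 kcal/mol in electronic energy with zero-point energy above the reactant at its lowest located minimum at ωB97M-V/def2-TZVP//B3LYP-D3(BJ)/def2-SVP in the gas phase. Next comes a barrier of 41.5 kcal/mol in enthalpy above the reactant at its lowest located minimum at ωB97M-V/def2-TZVP//B3LYP-D3(BJ)/def2-SVP in the gas phase. Then the harmonic treatment yields a barrier of 42.6 kcal/mol in free energy (harmonic, 1 atm) above the reactant at its lowest located minimum at ωB97M-V/def2-TZVP//B3LYP-D3(BJ)/def2-SVP in the gas phase. The standard state of a free energy for dissolved species is a fixed reference concentration of each species in place of a fixed reference pressure of a gas. With that state I find a barrier of 42.6 kcal/mol in free energy (harmonic, 1 M) above the reactant at its lowest located minimum at ωB97M-V/def2-TZVP//B3LYP-D3(BJ)/def2-SVP in the gas phase. What does the treatment of the low modes do? With it, the same saddle point has a barrier of 42.2 kcal/mol in free energy (low modes after Grimme, 1 atm) above the reactant at its lowest located minimum at ωB97M-V/def2-TZVP//B3LYP-D3(BJ)/def2-SVP in the gas phase.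

Now the level, on the same geometries. Side by side, the barrier in electronic energy above the reactant at its lowest located minimum in the gas phase, always with the saddle point and the minima on both sides as optimised at B3LYP-D3(BJ)/def2-SVP, comes to 36.4 kcal/mol at B3LYP-D3(BJ)/def2-SVP, 45.1 kcal/mol at M06-2X/def2-TZVP, 40.5 kcal/mol at PBE0-D3(BJ)/def2-SVP, 43.8 kcal/mol at ωB97X-D/def2-TZVP and 43.6 kcal/mol at ωB97M-V/def2-TZVP. Against the geometry's own level, going from B3LYP-D3(BJ)/def2-SVP to PBE0-D3(BJ)/def2-SVP//B3LYP-D3(BJ)/def2-SVP, in electronic energy in the gas phase, raises the barrier, counted from the reactant at its lowest located minimum, by 4.1 kcal/mol. Likewise, going from B3LYP-D3(BJ)/def2-SVP to ωB97X-D/def2-TZVP//B3LYP-D3(BJ)/def2-SVP, in electronic energy in the gas phase, raises the barrier, counted from the reactant at its lowest located minimum, by 7.3 kcal/mol. And going from B3LYP-D3(BJ)/def2-SVP to M06-2X/def2-TZVP//B3LYP-D3(BJ)/def2-SVP, in electronic energy in the gas phase, raises the barrier, counted from the reactant at its lowest located minimum, by 8.7 kcal/mol.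

Last, the medium. For toluene, going from the gas phase to a conductor-like polarizable continuum model of toluene at B3LYP-D3(BJ)/def2-SVP, in electronic energy, moves the barrier, counted from the reactant at its lowest located minimum, by 0.9 kcal/mol, which counts as about the same. With the other toluene model, going from the gas phase to the SMD (solvation model based on density) continuum model of toluene at B3LYP-D3(BJ)/def2-SVP, in electronic energy, moves the barrier, counted from the reactant at its lowest located minimum, by 0.8 kcal/mol, which counts as about the same. For acetonitrile, going from the gas phase to a conductor-like polarizable continuum model of acetonitrile at B3LYP-D3(BJ)/def2-SVP, in electronic energy, lowers the barrier, counted from the reactant at its lowest located minimum, by 1.7 kcal/mol. Finally, going from the gas phase to the SMD (solvation model based on density) continuum model of acetonitrile at B3LYP-D3(BJ)/def2-SVP, in electronic energy, lowers the barrier, counted from the reactant at its lowest located minimum, by 1.2 kcal/mol.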